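`CO/[CH:7]=[CH:1]/[CH:3]=[CH:2]/C.N#C[CH:8]=[CH2:5]>>CO[C@@H:7]1[CH:1]=[CH:3][C@H:2](C)[CH2:5][C@H:8]1C#N`

`C/[CH:2]=[CH:3]/[CH:1]=[CH:7]/C#N.N#C[CH:8]=[CH2:5]>>C[C@@H:2]1[CH:3]=[CH:1][C@H:7](C#N)[C@@H:8](C#N)[CH2:5]1`

One class holds both reactions shown: taken from left to right as drawn, either one is a Diels-Alder reaction.

The one change between the two reactions is the group on C7: a methoxy group, bound through its oxygen, in the methoxy member, and a cyano group, bound through its carbon, in the cyano member. On the left-hand side of each member stand two separate molecules. One is an open chain of four carbons, C7, C1, C3 and C2, with double bonds C1-C7 and C2-C3, the changed group on C7 and a methyl group on C2. The other, common to both members, is a two-carbon unit with a double bond C5-C8 and a cyano group on C8. On the right-hand side of each member stands one molecule with a six-membered ring, whose atoms run C7, C1, C3, C2, C5, C8. It has two bonds that the left-hand side lacks, C2-C5 and C7-C8. C1-C7, C2-C3 and C5-C8 each drop to a single bond, and C3-C1 rises to a double bond. The changed group stands on C7 on both sides, directly on an atom whose bonds change; on the right-hand side that atom is one end of the new bond C7-C8.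

Lower means further towards the negative; at 1.0 kcal/mol or less apart, two reaction energies are too close to call; for both members the reaction energy is taken between the separate, relaxed molecules of the two sides, right-hand side less left-hand side; the four numbers rest on the structures optimised at B3LYP-D3(BJ)/def2-SVP; what is compared throughout is the electronic reaction energy in the gas phase. The methoxy member has a reaction energy of -38.6 kcal/mol at B3LYP-D3(BJ)/def2-SVP, the cyano member one of -36.7 kcal/mol; the difference comes to 1.9 kcal/mol, and the lower value belongs to the methoxy member. Taken at B3LYP-D3(BJ)/def2-TZVP, the reaction energy is -32.3 kcal/mol in the methoxy member's case and -30.1 kcal/mol in the cyano member's, so that the methoxy member lies 2.2 kcal/mol lower. Run the cyano member's reaction forwards and the methoxy member's backwards, on paper: the energy of that exchange is the cyano member's reaction energy less the methoxy member's. The step from B3LYP-D3(BJ)/def2-SVP to B3LYP-D3(BJ)/def2-TZVP changes the reaction energy of the methoxy member by +6.3 kcal/mol and that of the cyano member by +6.6 kcal/mol; with its sign, the difference is +1.9 kcal/mol before and +2.2 kcal/mol after the change, 0.3 kcal/mol apart. For 3,580 pairs from 3,825 reactions of the class, this change of level shifts a reaction energy by 7.7 kcal/mol and the difference within a pair by 0.4 kcal/mol, median sizes; in eight pairs out of ten the difference changes by at most 0.9 kcal/mol; a lower member can be named at B3LYP-D3(BJ)/def2-SVP in 2,304 pairs: at B3LYP-D3(BJ)/def2-TZVP the same member is lower in 2,049, the other in 27, and the call is too close in 228; this pair is part of that count. If the pair is a new one of this class, estimate the difference at B3LYP-D3(BJ)/def2-TZVP by the one at B3LYP-D3(BJ)/def2-SVP; eight times out of ten the two lie within 0.9 kcal/mol; in 2,049 of the 2,304 ranked pairs the lower member stays the same; for a single reaction energy the median shift is 7.7 kcal/mol, two times the difference's 0.4 kcal/mol or more; whether either level is right in itself, these counts do not say. The rule, applied to this pair, misses by 0.3 kcal/mol, within the 0.9 kcal/mol allowed; and the methoxy member keeps the lower reaction energy from B3LYP-D3(BJ)/def2-SVP to B3LYP-D3(BJ)/def2-TZVP.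

How often such an estimate holds was counted on some computed cases of the class; for further cases it may hold less often.

With the geometries unchanged, a better level, ωB97M-V/def2-TZVP, gives reaction energies of -42.4 kcal/mol for the methoxy member and -41.2 kcal/mol for the cyano member.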